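`C[C:1](/[CH:7]=[CH:2]/C1OCCO1)=[N+:9]=[N-:5]`

No bond has to break in this step, and one has to form, C2-N5: `C[C:1](/[CH:7]=[CH:2]/C1OCCO1)=[N+:9]=[N-:5]>>C[C:1]1=[CH:7][C@@H:2](C2OCCO2)[N:5]=[N:9]1`. On the way, C2-C7 and C1-N9 drop to single bonds and C7-C1 rises to a double bond, as the two drawn structures show.

The step drawn here, read from left to right, is a 1,5-electrocyclisation of a vinyldiazo compound to a 3H-pyrazole.

Which groups stand at the reacting atoms? C1 carries a methyl group, C2 carries a dioxolane ring, and C7 bears one hydrogen. N5 is the terminal nitrogen of the diazo group, and N9 is the inner nitrogen that links it to C1. The product contains a five-membered ring with two adjacent nitrogen atoms. The open-chain reactant has to bring its two ends together to reach it. How close are those ends at the saddle point, and how much of the new bond exists there?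

For this description, by bond order is meant the Wiberg bond order in the IAO basis, by charge the IAO charge, at B3LYP-D3(BJ)/def2-SVP. The optimised transition state has C2-N5 measuring 2.24 Å at the transition state, and the finished ring has C2-N5 measuring 1.47 Å at the product end of the path. How far has the new bond come at that point? C2-N5 has made 36% of its change in bond order at the transition state, with a C2-N5 bond order of 0.42.

What is happening in the chain between the two ends? The structure at the saddle point has a C7-C1 bond order of 1.43, a C2-C7 bond order of 1.42 and an N9-N5 bond order of 2.11.

Does charge pass between the two ends as they meet? The reactant has C2 with a charge of -0.21 e at the reactant end of the path and N5 with a charge of -0.13 e. The transition state has C2 with a charge of -0.23 e at the transition state and N5 with a charge of -0.11 e.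

Where between reactant and product does this structure lie? The transition state is early. Do the bonds change in a single sweep, or does the path pause somewhere along the way? Along the path the bonds change in one stage.

That leaves the energy of the step. Here, the level is ωB97M-V/def2-TZVP//B3LYP-D3(BJ)/def2-SVP in the gas phase, the energies are given in electronic energy and a barrier is counted from the minimum at the reactant end of the path, unless something else is named. How high is the climb to the saddle point? The calculation gives a barrier of 23.6 kcal/mol above the minimum at the reactant end of the path, in electronic energy at ωB97M-V/def2-TZVP//B3LYP-D3(BJ)/def2-SVP in the gas phase.

And where does the step end once the ring has closed? The path finishes with a reaction energy of -17.1 kcal/mol between the minima at the two ends of the path, in electronic energy at ωB97M-V/def2-TZVP//B3LYP-D3(BJ)/def2-SVP in the gas phase.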